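`COc1ccc([C@@H:5](C)[c:1]2[n:3][o:2][c:8](=O)[o:6]2)cc1`

Notes to self, one step, read from the drawing. The reactant has a five-membered ring. C5 carries a methyl group, a hydrogen and a para-methoxyphenyl ring, and it sits on the ring atom C1. Next to C1 in the ring stand N3 and O6. N3 is bound to O2, O6 is bound to C8, and C8 also bears a carbonyl oxygen, so O2 and O6 both end up on C8.

The whole step as drawn: `COc1ccc([C@@H:5](C)[c:1]2[n:3][o:2][c:8](=O)[o:6]2)cc1>>COc1ccc([C@@H:5](C)[N:3]=[C:1]=[O:6])cc1.O=[C:8]=[O:2]`.

The step drawn here, read from left to right, is a loss of carbon dioxide from a dioxazolone to an isocyanate (the Lossen type).

On the right side C5 sits on N3, C1 is bound to N3 and O6, and C8 stands apart with O2 and its carbonyl oxygen. So C5-N3 forms, while C5-C1, N3-O2 and C8-O6 break.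

The forecaster reasoned that the aryl ring and the methyl group on C5 should help it migrate, and that this should lower the barrier. The forecaster thought that opening the ring at two bonds should push the barrier back up. The forecaster expected bond breaking to lead bond making. N3-O2 and C8-O6 should loosen, then C5-C1 should stretch, and C5-N3 should close only past the transition state. C5-C1 was expected to change before C5-N3. The forecaster pictured the ring opening as mostly done at the transition state and the migration as finishing beyond it. That would make the path run in two stages sharing one transition state. That transition state should be central.

Now the path. The level is B3LYP-D3(BJ)/def2-SVP in the gas phase and the energies are given in electronic energy, unless something else is named; a barrier is counted from the minimum at the reactant end of the path. By bond order is meant the Wiberg bond order in the IAO basis, by charge the IAO charge.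

The bonds to watch on the climb are N3-O2 and C8-O6: at 24% of the stretch of the path in which the bonds change the electronic energy at B3LYP-D3(BJ)/def2-SVP in the gas phase is 32.8 kcal/mol above the minimum at the reactant end of the path, with C5-N3 at 2.31 Å (bond order 0.06), C5-C1 at 1.56 Å (0.87), N3-O2 at 1.81 Å (0.55), C8-O6 at 1.95 Å (0.36).

Where does the transition state lie? The transition state comes at 33% of the stretch of the path in which the bonds change. The blind forecast that the transition state would be central holds: judged by how far the bond changes have come, the transition state is central.

How high does it stand? The calculation gives a barrier in electronic energy above the minimum at the reactant end of the path at B3LYP-D3(BJ)/def2-SVP in the gas phase that comes to 35.5 kcal/mol. Beside it stands a barrier in electronic energy above the minimum at the reactant end of the path at ωB97M-V/def2-TZVP//B3LYP-D3(BJ)/def2-SVP in the gas phase that comes to 40.7 kcal/mol. On the height of the climb, the blind forecast of 31.0 kcal/mol for the barrier in electronic energy above the minimum at the reactant end of the path at B3LYP-D3(BJ)/def2-SVP in the gas phase lies 4.5 kcal/mol under the calculated value.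

Do the bonds change together or one after the other? Along the path C5-C1 lags behind C8-O6, and along the path N3-O2 changes before C5-N3. In numbers, C8-O6 is half changed at 17% of the stretch of the path in which the bonds change, and N3-O2 is half changed at 26% of that stretch. For the carbon C5, C5-C1 is half changed at 51% of that stretch, and C5-N3 is half changed at 67% of that stretch. Taking C5-C1 against C5-N3, the blind forecast that C5-C1 would change before C5-N3 along the path has the numbers leaning for it: they put C5-C1 ahead, though not by enough on every measure for a firm call. Shape of the path: the forecast that the path would run in two stages does not hold: along the path the bonds change in one stage.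

Then C5-N3 and C5-C1 are the bonds to read: at 97% of the stretch of the path in which the bonds change the electronic energy at B3LYP-D3(BJ)/def2-SVP in the gas phase is 18.1 kcal/mol below the minimum at the reactant end of the path, with C5-N3 at 1.56 Å (bond order 0.82), C5-C1 at 2.11 Å (0.07), N3-O2 at 2.94 Å (0.00), C8-O6 at 2.52 Å (0.01).

The point at 97% of that stretch is not the path's end: its energy stands 27.9 kcal/mol above the minimum at the product end of the path. The step has a reaction energy in electronic energy between the minima at the two ends of the path at B3LYP-D3(BJ)/def2-SVP in the gas phase that comes to -46.0 kcal/mol.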